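`CO[C:9]1=[CH:5][CH:1]=[CH:4]C1.N#C/[CH:8]=[CH:7]/Cl`

The forecaster reasoned from the methoxy group before anything else. I follow that thread. The group sits on C9, one end of the four-carbon chain C9, C5, C1, C4 inside a five-membered ring. The forecaster thought that such a group on one terminus would push electron density to the opposite terminus. On the other molecule the forecaster judged the carbon remote from the cyano group to be the most electrophilic site. That pairing was expected to carry the main part of the bonding. So the bond at the chlorine-bearing carbon should be the tighter contact at the saddle point, and the bond at the methoxy-bearing carbon should still be the longer one. The forecaster argued that this second bond would be held back further by a quaternary centre growing next to the cyano group. For the barrier, the forecaster assumed a good electronic pairing of the two molecules, and it reasoned that the cost of bringing two molecules together would have to be added on top. With long forming bonds and only one of them developed, the forecaster pictured a saddle point close to the reactant side.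

Now I set up the bookkeeping myself. Names come at the start: partner A is `CO[C:9]1=[CH:5][CH:1]=[CH:4]C1`, which bears C1, C4, C5 and C9, and partner B is `N#C/[CH:8]=[CH:7]/Cl`, which bears C7 and C8. The whole change is `CO[C:9]1=[CH:5][CH:1]=[CH:4]C1.N#C/[CH:8]=[CH:7]/Cl>>CO[C@@:9]12C[C@@H:4]([CH:1]=[CH:5]1)[C@@H:7](Cl)[C@@H:8]2C#N`. I read the drawn structures. C9-C8 forms. C4-C7 forms. C5-C1 rises to a double bond. C9-C5 drops to a single bond. C1-C4 drops to a single bond. C8-C7 drops to a single bond. The reacting atoms form a ring of six atoms at the saddle point, and the approach is exo. The product is `CO[C@]12C=C[C@H](C1)[C@@H](Cl)[C@@H]2C#N`, a bicyclic skeleton.

I start with geometry. How long is the contact at the methoxy carbon? The optimised saddle point has C9-C8 measuring 2.61 Å at the transition state. On that distance, the forecast of 2.60 Å for C9-C8 is 0.01 Å shorter than the calculated value and counts as a hit. I move to the other contact. The same structure shows C4-C7 measuring 2.02 Å. The forecast of 2.15 Å for C4-C7 is 0.13 Å longer than the calculated value and counts as a hit.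

Lengths alone do not tell me how much bonding is there. I need bond orders, and a convention for them: the bond orders are of Wiberg's kind, in the IAO basis, at B3LYP-D3(BJ)/def2-SVP. With that fixed, the bond order of C4-C7 at the transition state, 0.48, is larger than that of C9-C8, 0.17. I turn these into progress along each bond. In the calculation C9-C8 has covered 19% of the way to its product bond order at the transition state, and C4-C7 has covered 50% of the way to its product bond order. One figure for both is useful: on average the two forming bonds stand at 34% of their change in bond order. Where does that place the saddle point on the way to the product? Here the blind forecast that the transition state would be early holds: this is an early transition state.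

Energy comes last. I fix the convention once: barriers are counted from the separated molecules; unless something else is named they are given in free energy (low modes after Grimme, 1 M), in the gas phase, at ωB97M-V/def2-TZVP//B3LYP-D3(BJ)/def2-SVP. I look at the pieces of the climb in electronic energy: the 14.2 kcal/mol of electronic energy to distort partner A, the 14.7 kcal/mol of electronic energy to distort partner B and the electronic interaction energy of -21.8 kcal/mol between them add up to the barrier of 7.1 kcal/mol in electronic energy above the separated molecules at B3LYP-D3(BJ)/def2-SVP in the gas phase. Then the quantity that was asked for. The computed path passes over a barrier of 26.2 kcal/mol in free energy (low modes after Grimme, 1 M) above the separated molecules at ωB97M-V/def2-TZVP//B3LYP-D3(BJ)/def2-SVP in the gas phase. For this climb, the blind forecast of 26.0 kcal/mol for the barrier in free energy (low modes after Grimme, 1 M) above the separated molecules at ωB97M-V/def2-TZVP//B3LYP-D3(BJ)/def2-SVP in the gas phase lies 0.2 kcal/mol under the calculated value and counts as a hit.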